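Look at the drawings before you think about any energy. Here is the alkene partner with its reacting atoms labelled: `CC(=O)[C:1](C)=[CH2:5]`. Its double bond joins C5 and C1. C5 is a bare methylene end, while C1 carries a methyl group and the carbonyl group of a methyl ketone. Now the azide, in its ethyl form: `CC[N:7]=[N+:6]=[N-:2]`. Its three nitrogens stand in a row, N7, N6 and N2, with the ethyl group on N7 and no group on N2. Put the two partners together and you have the reaction: `CC[N:7]=[N+:6]=[N-:2].CC(=O)[C:1](C)=[CH2:5]>>CC[N:7]1[N:6]=[N:2][C@:1](C)(C(C)=O)[CH2:5]1`.

What has to happen? Two bonds form, N7-C5 and N2-C1, and the reacting atoms form a ring of five atoms at the transition state. C5-C1 drops to a single bond, and N7-N6 drops to a single bond as well.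

What differs from member to member? The alkene stays the same throughout, and the group on N7 is the one thing that varies. Besides the ethyl azide you have `COC[N:7]=[N+:6]=[N-:2]`, `C[N:7]=[N+:6]=[N-:2]` and `C=C[N:7]=[N+:6]=[N-:2]`. Notice that the varied group sits directly on a reacting atom every time. You can sort the four by the carbon attached to N7. In the ethyl, methoxymethyl and methyl members it is a saturated carbon. It bears a further carbon in the ethyl member, an oxygen in the methoxymethyl member and hydrogens alone in the methyl member. In the vinyl member that carbon belongs to a double bond.

So what would you forecast from the structures alone? The forecaster reasoned that the alkene was electron poor and that the barrier would depend on the height of the azide's filled orbital and the ease of bending the azide. Ethyl and methyl should donate electrons into the azide, and that should make N2 a stronger nucleophile; here the forecaster probably mistook N2 for the nucleophilic end, which in an azide is the substituted nitrogen, N7. The forecaster judged that ethyl would donate marginally better than methyl, and it expected that ethyl would have the lowest barrier with methyl just above. The oxygen of methoxymethyl should draw density out of the azide, and that should put its barrier above both alkyl cases. Vinyl should give up part of its conjugation when the azide bends; the forecaster expected that this cost would give it the highest barrier of the four.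

Time for the energies. Here the level is ωB97M-V/def2-TZVP//B3LYP-D3(BJ)/def2-SVP in the gas phase, energies are told in electronic energy and a barrier is measured from the separated molecules, save where something else is named. The blind forecast that the barriers would rise in the order the ethyl member, the methyl member, the methoxymethyl member and the vinyl member holds as far as the calculation tells them apart: in rising order of the barrier in electronic energy above the separated molecules at ωB97M-V/def2-TZVP//B3LYP-D3(BJ)/def2-SVP in the gas phase: the ethyl member, 15.4 kcal/mol, and the methoxymethyl member, 16.0 kcal/mol, and the methyl member, 16.4 kcal/mol, about the same; the vinyl member, 18.6 kcal/mol. Across the four members you get a range of 3.2 kcal/mol between the lowest and the highest value of the barrier in electronic energy above the separated molecules at ωB97M-V/def2-TZVP//B3LYP-D3(BJ)/def2-SVP in the gas phase in the series.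

Which other quantity should you look at beside those barriers? Start with the reaction energy. In rising order of the reaction energy in electronic energy between the separate, relaxed molecules of the two sides at ωB97M-V/def2-TZVP//B3LYP-D3(BJ)/def2-SVP in the gas phase: the vinyl member, -32.2 kcal/mol; the methoxymethyl member, -31.0 kcal/mol, and the methyl member, -30.7 kcal/mol, and the ethyl member, -30.1 kcal/mol, about the same.

Now go to the geometry of the saddle point. How long is N7-C5 in each member? In rising order of the length of N7-C5 at the transition state: the ethyl member, 2.03 Å, and the methoxymethyl member, 2.04 Å, and the methyl member, 2.04 Å, about the same; the vinyl member, 2.08 Å. Turn to N2-C1 and you find an N2-C1 distance of 2.30 Å at the transition state of the ethyl member and an N2-C1 distance of 2.30 Å at the transition state of the methyl member. The same bond comes with an N2-C1 distance of 2.29 Å at the transition state of the methoxymethyl member and an N2-C1 distance of 2.27 Å at the transition state of the vinyl member.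

How evenly do the two new bonds change? For that question you need bond orders, and the bond orders are of Wiberg's kind, in the IAO basis, at B3LYP-D3(BJ)/def2-SVP. The evenness appears as a synchronicity of 0.81 at the transition state of the ethyl member and a synchronicity of 0.84 at the transition state of the methoxymethyl member. Beside these stand a synchronicity of 0.83 at the transition state of the methyl member and a synchronicity of 0.88 at the transition state of the vinyl member.

And how far along the path are these structures? The two forming bonds have made 35% of their change in bond order on average at the transition state of the ethyl member, and the two forming bonds have made 34% of their change in bond order on average at the transition state of the methoxymethyl member. Likewise, the two forming bonds have made 34% of their change in bond order on average at the transition state of the methyl member, and the two forming bonds have made 33% of their change in bond order on average at the transition state of the vinyl member. Put in one phrase for the whole series, the transition state is early in all four members.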